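The question is how high the barrier of the step `N(c1nc(ccc1)Br)[C@H](c1cc(ccc1)NC(=O)c1cc(c[n:5]c1)C)C.[CH2:3]([Br:9])c1ccc(cc1)F>>c1(N[C@@H](C)c2cccc(NC(c3cc(c[n+:5](c3)[CH2:3]c3ccc(F)cc3)C)=O)c2)nc(ccc1)Br.[Br-:9]` stands and how long the two changing bonds are at the saddle point.

The forecaster thought that N5 would attack C3 from the rear and that bromide would leave in one concerted act. It reasoned that two neutral molecules becoming an ion pair would find nothing to stabilise the growing charge separation. It expected a late transition state, with much of the carbon-bromine stretching done. It expected the ring bonded to C3 to stabilise that centre and so give a looser structure with both partial bonds fairly long. The forecaster judged that N5-C3 should stay longer than its final length. It thought that the amide carbonyl would slightly reduce the nucleophilicity of N5 and that the ring methyl group would return a little. It thought that amide or amine hydrogen atoms could fold toward the developing bromide and lower the energy at an entropic cost. The forecaster reasoned that the free-energy barrier should be the electronic barrier plus the cost of bringing two molecules together at the standard state.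

As drawn, the step is a substitution of halide by a pyridine-type nitrogen.

In the drawing, N5 is the ring nitrogen of the substrate and C3 is the methylene carbon of the fluorobenzyl bromide, bonded to Br9. N5-C3 forms and C3-Br9 breaks. In the product N5 carries a positive formal charge and Br9 stands apart as bromide.

Behind both geometries and energies stands a neural network potential named OrbMol v2. For the energy, numbers mean gas-phase free energy (low modes after Grimme, 298 K, 1 atm), counted from the separated molecules, unless noted. The calculation gives a barrier that comes to 36.6 kcal/mol. The blind guess of 31.0 kcal/mol for the barrier was 5.6 kcal/mol too low. The path began from one starting conformer.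

Now the two bonds. The charges and the Wiberg bond orders stem from GFN2-xTB. The optimised saddle point carries an N5-C3 bond order of 0.37 in the transition structure and a C3-Br9 bond order of 0.43.

On the breaking bond, the computed structures have C3-Br9 of length 1.96 Å at the reactant end and C3-Br9 measuring 2.59 Å in the transition structure. The forecast of 2.50 Å for C3-Br9 proved 0.09 Å too short.

The forming bond appears in the computed structures with N5-C3 at 1.50 Å in the path's last minimum and N5-C3 measuring 1.93 Å in the transition state. The guess of 2.05 Å for N5-C3 proved 0.12 Å too long. The potential was trained to match ωB97M-V with def2-TZVPD.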